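I start with what the forecaster could see. It had the drawn structures, the list of bonds that change, the level, the medium and the anti shape. It had no energy, no length, no bond order.

I read the structures myself. Partner A is `[N-:10]=[N+:4]=[N-:5]`, which bears N4, N5 and N10, and partner B is `[CH3:1][CH2:2][F:3]`, which bears C1, C2, F3 and H1. The whole step is `[N-:10]=[N+:4]=[N-:5].[CH3:1][CH2:2][F:3]>>[NH:10]=[N+:4]=[N-:5].[CH2:1]=[CH2:2].[F-:3]`. N10 is an end nitrogen of the anion. H1 sits on C1, and C1 is joined to C2, which bears F3. Three things must happen. N10-H1 forms. H1-C1 breaks. C2-F3 breaks. What remains is `C=C`, `[N-]=[N+]=N` and `[F-]`.

Now the forecaster's line of thought. The forecaster judged fluorine a poor leaving group, and it reasoned that its bond to carbon would stretch only moderately beyond its resting length. The forecaster thought the anion a rather weak base, so it expected the nitrogen to come close to the proton and the new bond to hydrogen to be largely made at the saddle point. The forecaster reasoned that no group on either carbon would relieve the developing charge or help the fluoride to leave. A weak base, a poor leaving group and an unactivated substrate should give a high barrier, the forecaster argued. It expected the transition state to lie late on the path.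

I go to the geometry. I take the proton's new bond to begin with. The optimised saddle point has N10-H1 at 1.23 Å at the transition state, against N10-H1 at 1.03 Å at the product end of the path. The blind forecast of 1.25 Å for N10-H1 at the transition state came out 0.02 Å too long, which counts as a hit.

The other side of the proton comes next. I find H1-C1 at 1.10 Å at the reactant end of the path and H1-C1 at 1.50 Å at the transition state.

Then the leaving group. The calculation has C2-F3 at 1.42 Å at the reactant end of the path and C2-F3 at 1.91 Å at the transition state. For this distance, the forecast of 1.80 Å for C2-F3 came out 0.11 Å too short, which counts as a hit.

How far has each bond come? I need a measure, and I fix it now: the charges are IAO charges and the bond orders are of Wiberg's kind, in the IAO basis, at B3LYP-D3(BJ)/ma-def2-SVP (with p functions on hydrogen). By that measure, N10-H1 stands at 62% of its change in bond order at the transition state. For the proton's old bond, H1-C1 stands at 66% of its change in bond order. For the leaving group, C2-F3 stands at 60% of its change in bond order. I also note a synchronicity of 0.97 at the transition state, and the path has a single stage. Where on the path does that put the saddle point? The blind forecast that the transition state would be late holds: this is a late transition state.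

The charges I check in pairs. Fluorine shows F3 with a charge of -0.39 e at the reactant end of the path and F3 with a charge of -0.73 e at the transition state. The carbon that gives up the proton shows C1 with a charge of -0.41 e at the reactant end of the path and C1 with a charge of -0.45 e at the transition state.

Now energies. I settle the convention before I use any: what follows is electronic energy at ωB97M-V/def2-TZVP on geometries from B3LYP-D3(BJ)/ma-def2-SVP (with p functions on hydrogen) in a conductor-like polarizable continuum model of acetonitrile wherever nothing else is named, with each barrier counted from the complex of the two partners; the geometries were optimised in that medium too.

What does bending each molecule cost? In the computed split, the electronic distortion energy of partner A at B3LYP-D3(BJ)/ma-def2-SVP (with p functions on hydrogen) in a conductor-like polarizable continuum model of acetonitrile, 1.1 kcal/mol, is smaller than that of partner B, 56.0 kcal/mol. Set beside that cost is an electronic interaction energy of -20.8 kcal/mol between the two distorted partners at the transition state at B3LYP-D3(BJ)/ma-def2-SVP (with p functions on hydrogen) in a conductor-like polarizable continuum model of acetonitrile. Next I write down a 36.4 kcal/mol barrier in electronic energy above the separated molecules at B3LYP-D3(BJ)/ma-def2-SVP (with p functions on hydrogen) in a conductor-like polarizable continuum model of acetonitrile.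

The two ends of the path are linked by a reaction energy in electronic energy between the minima at the two ends of the path at ωB97M-V/def2-TZVP//B3LYP-D3(BJ)/ma-def2-SVP (with p functions on hydrogen) in a conductor-like polarizable continuum model of acetonitrile that comes to 27.0 kcal/mol.

That leaves the height of the climb from the complex. The calculation finds a 47.0 kcal/mol barrier in electronic energy above the complex of the two partners at ωB97M-V/def2-TZVP//B3LYP-D3(BJ)/ma-def2-SVP (with p functions on hydrogen) in a conductor-like polarizable continuum model of acetonitrile. On this height, the blind forecast of 30.0 kcal/mol for the barrier in electronic energy above the complex of the two partners at ωB97M-V/def2-TZVP//B3LYP-D3(BJ)/ma-def2-SVP (with p functions on hydrogen) in a conductor-like polarizable continuum model of acetonitrile came out 17.0 kcal/mol too low.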